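`O=C[C:4](C=O)=[S+:6][O-:9].CC(=O)[C:7]#[CH:5]`

Two formyl groups sit on C4, an acetyl group sits on C7, and C5 carries a hydrogen: `O=C[C:4](C=O)=[S+:6][O-:9].CC(=O)[C:7]#[CH:5]>>CC(=O)[C:7]1=[CH:5][O:9][S:6][C:4]1(C=O)C=O`. As drawn, from left to right, this step is a 1,3-dipolar cycloaddition of a sulfine (a thiocarbonyl oxide) to an alkyne. Partner A is `O=C[C:4](C=O)=[S+:6][O-:9]`, which bears C4, S6 and O9, and partner B is `[CH:5]#[C:7]C(C)=O`, which bears C5 and C7. C4 is doubly bound to S6, and S6 carries O9, so the sulfur sits between the carbon end and the oxygen end of partner A. In partner B, C5 and C7 are joined by a triple bond, and the acetyl group stands on one end of it. Two bonds form, C4-C7 and O9-C5. The product as drawn holds a ring of five atoms. In it, C4-S6 drops to a single bond and C7-C5 drops to a double bond. Both formyl groups stay on C4, and the acetyl group stays on C7.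

That leaves plain questions. How long are the two new bonds at the saddle point? How far has each come? Which partner hands electrons to the other? How high is the climb, and where does the step end?

The calculation locates a saddle point with a single imaginary frequency of 443i cm-1 and lengths of 2.40 Å for C4-C7 and 1.92 Å for O9-C5 at the transition state. The charges are IAO charges and the bond orders are of Wiberg's kind, in the IAO basis, at B3LYP-D3(BJ)/def2-SVP. The same structure has a C4-C7 bond order of 0.23 at the transition state and an O9-C5 bond order of 0.42. C4-C7 has covered 23% of the way to its product bond order, and O9-C5 has covered 36% of the way to its product bond order. On the position of this point along the path, the transition state is early, and the path runs in one stage.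

Now the flow of electrons. The gap from the HOMO of partner B to the LUMO of partner A at B3LYP-D3(BJ)/def2-SVP, 3.0 eV, is smaller than the gap from the HOMO of partner A to the LUMO of partner B at B3LYP-D3(BJ)/def2-SVP, 5.8 eV. At the saddle point, partner B has given up 0.05 e of charge at the transition state, and partner A has taken up 0.05 e of charge at the transition state.

Next comes the climb. What follows is electronic energy with zero-point energy at ωB97M-V/def2-TZVP on geometries from B3LYP-D3(BJ)/def2-SVP in the gas phase, with each barrier counted from the complex of the two partners, wherever nothing else is named. The calculation gives a barrier that comes to 25.4 kcal/mol in electronic energy with zero-point energy above the complex of the two partners at ωB97M-V/def2-TZVP//B3LYP-D3(BJ)/def2-SVP in the gas phase. What does it cost to bend each partner into shape? The 10.8 kcal/mol of electronic energy to distort partner A, the 9.6 kcal/mol of electronic energy to distort partner B and the electronic interaction energy of -13.6 kcal/mol between them add up to the barrier of 6.8 kcal/mol in electronic energy above the separated molecules at B3LYP-D3(BJ)/def2-SVP in the gas phase. As for the end of the step, the computed result is a -46.1 kcal/mol reaction energy in electronic energy with zero-point energy between the minima at the two ends of the path at ωB97M-V/def2-TZVP//B3LYP-D3(BJ)/def2-SVP in the gas phase.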